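`CC(=O)[C:3]1=[CH:4][C@H:6](c2ccccc2)[O:8][C:5](=O)[CH2:9]1`

Bonds to track by label: C9-C5, C6-O8, C9-C3, C4-C6, O8-C5 and C3-C4, all in this step: `CC(=O)[C:3]1=[CH:4][C@H:6](c2ccccc2)[O:8][C:5](=O)[CH2:9]1>>CC(=O)[C:3](/[CH:4]=[CH:6]/c1ccccc1)=[CH2:9].O=[C:5]=[O:8]`. The step drawn here, read from left to right, is a retro-hetero-Diels-Alder loss of carbon dioxide from a 3,6-dihydro-2-pyranone to a diene.

The reactant, `CC(=O)[C:3]1=[CH:4][C@H:6](c2ccccc2)[O:8][C:5](=O)[CH2:9]1`, is one molecule with a six-membered ring of C3, C4, C6, O8, C5 and C9. Going round it: C3 and C4 share the ring's carbon-carbon double bond, C3 also carries the acetyl group outside the ring, and C4 carries one hydrogen. C6 is a stereocentre with one hydrogen and a phenyl group, and it is the ring carbon bonded to O8. O8 is the ring oxygen of a cyclic ester, and C5 is the ester's carbonyl carbon, with its other oxygen outside the ring as a carbon-oxygen double bond. C9 is a methylene group between C5 and C3.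

Two ring bonds break: C9-C5 and C6-O8. Both flank O8-C5, so the ring comes apart into a piece of four carbons, C9, C3, C4 and C6, and a piece holding C5, O8 and the carbonyl oxygen. C9-C3 rises to a double bond, C4-C6 rises to a double bond, O8-C5 rises to a double bond, and C3-C4 drops to a single bond. Each bond that changes order joins atoms already bonded in the reactant.

The new double bonds give the diene `[CH2:9]=[C:3](/[CH:4]=[CH:6]/c1ccccc1)C(C)=O`, with C9 as a terminal methylene on C3 and a trans double bond between C4 and C6, where the phenyl group stands and the stereocentre is gone. The other product is carbon dioxide, `O=[C:5]=[O:8]`, with C5 doubly bonded to O8 and to the former carbonyl oxygen.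

Gas phase, electronic energies, barriers from the reactant at its lowest located minimum; the geometries come from B3LYP-D3(BJ)/def2-SVP. This step's barrier reads 40.4 kcal/mol at M06-2X/def2-TZVP and 39.1 kcal/mol at ωB97M-V/def2-TZVP, a move by -1.3 kcal/mol. Over 476 steps of the class, computed alike, that change has a median of -1.4 kcal/mol; its middle eight tenths run from -1.8 kcal/mol to -0.9 kcal/mol: this step lies inside that span. Add the class's median to a barrier at M06-2X/def2-TZVP: in eight of ten or more of these steps the sum lay within 0.5 kcal/mol of the barrier at ωB97M-V/def2-TZVP; on a next step of the class allow for as much. For this step too the sum came within the allowance: 39.0 kcal/mol, 0.1 kcal/mol from its barrier at ωB97M-V/def2-TZVP.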